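Start with what sits on the reacting atoms in `[CH:7]#[N+:5][NH-:8].CC(=O)N(C)[CH:6]=[CH2:2]>>CC(=O)N(C)[C@H:6]1[CH:7]=[N:5][NH:8][CH2:2]1`: C6 bears one hydrogen and an amide nitrogen, which also carries a methyl group and an acetyl group, C2 is a methylene end, and C7 and N8 each bear one hydrogen. The step drawn here, read from left to right, is a 1,3-dipolar cycloaddition of a nitrile imine to an alkene. The smaller molecule is a chain of three atoms, C7, N5 and N8 in a row, with the positive charge drawn on N5 and the negative charge drawn on N8. The other molecule has its double bond between C6 and C2. Two bonds form, C7-C6 and N8-C2: the carbon end of the chain closes onto the carbon with the amide, and the nitrogen end closes onto the methylene end. C6-C2 drops to a single bond. C7-N5, triple on the left, is drawn double on the right. The product carries no formal charge on N5 or N8. It is a ring of five atoms, and C6 is drawn there as a stereocentre of one configuration. The structures are the gas-phase ones throughout, and a solvent model is laid on them in single-point calculations; a barrier is counted from the separated molecules; all barriers rest on electronic energies from B3LYP-D3(BJ)/def2-SVP. This step has a barrier of 8.4 kcal/mol in the gas phase and one of 10.3 kcal/mol in a conductor-like polarizable continuum model of acetonitrile: the change of medium shifts the barrier by +1.9 kcal/mol. With 217 steps of this class counted, the same change of medium shifts the barrier by +2.2 kcal/mol in the median, and by +1.4 kcal/mol to +3.0 kcal/mol in eight of ten; this step belongs to those counted and lies within that span. Should a further step of the class come up, add 2.2 kcal/mol to its barrier in the gas phase to estimate the one in the conductor-like model of acetonitrile, in most cases within 0.8 kcal/mol, the span's greatest distance from the median; the margin is on the shift alone, not on how true the continuum model is. Worked through for this step, 8.4 kcal/mol plus 2.2 kcal/mol equals 10.6 kcal/mol, beside 10.3 kcal/mol computed in the conductor-like model of acetonitrile; the two lie 0.3 kcal/mol apart, inside the margin; the barrier in the gas phase, left as it is, lies 1.9 kcal/mol from the value computed in the conductor-like model of acetonitrile.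

How often such an estimate holds was counted on some computed cases of the class; for further cases it may hold less often.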